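Notes to self on the formyl shift in `C=[C:3]([CH:2]=O)/[CH:9]=[CH:7]\O`. Reading the drawing: C3 carries a terminal methylene group through a double bond, the aldehyde carbon C2, and the chain carbon C9. C9 is double-bonded to C7, and C7 bears the hydroxyl group. The reacting atoms C2, C3, C9 and C7 make a ring of four atoms at the saddle point.

The data set holds two channels with the same bond changes. In each, C2-C7 forms and C3-C2 breaks. In the product, C3 is the middle carbon of an allene, and C7 is a saturated carbon with both the hydroxyl group and the aldehyde group on it. Channel 1 is written `C=[C:3]([CH:2]=O)/[CH:9]=[CH:7]\O>>C=[C:3]=[CH:9][C@H:7](O)[CH:2]=O`, with a stereodescriptor at C7. Channel 2 gives `C=[C:3]=[CH:9][CH:7](O)[CH:2]=O`, the same connectivity with C7 left unspecified. The two channels are one and the same reaction, which gives both enantiomers, and any gap between their numbers comes only from the shapes of the structures computed, not from the hand or stereo mark drawn.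

The forecaster reasoned that the two channels share the reactant, the product connectivity and the surroundings of every reacting atom. It reasoned that the reactant is achiral, so that the new stereocentre could be set either way through mirror-image transition states of equal energy. The forecaster thought that only small noise from a different starting guess could separate the two barriers. One would therefore expect two barriers that coincide.

Geometry at the two saddle points comes next. Channel 1 shows 1.92 Å for C2-C7 and 1.91 Å for C3-C2 at the transition state of channel 1. Channel 2 shows 2.08 Å for C2-C7 and 2.09 Å for C3-C2 at the transition state of channel 2. Side by side for the forming bond: C2-C7 at the transition state of channel 1, 1.92 Å, is shorter than that bond at the transition state of channel 2, 2.08 Å. For the breaking bond: C3-C2 at the transition state of channel 1, 1.91 Å, is shorter than that bond at the transition state of channel 2, 2.09 Å.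

For how far the bonds have changed, a convention is needed: the bond orders are of Wiberg's kind, in the IAO basis, at B3LYP-D3(BJ)/def2-SVP on the data set's geometries. On the mean share: the mean share of their change in bond order that the two forming and breaking bonds have made at the transition state of channel 1, 53%, and that at the transition state of channel 2, 50%, are about the same. On position: the transition state is central in both channels. Within channel 1, at the transition state of channel 1, C3-C2 and C2-C7 are about equally far along. Within channel 2, at the transition state of channel 2, C3-C2 is further along than C2-C7. The calculation puts this into one number per channel: the synchronicity at the transition state of channel 1, 0.99, is larger than that at the transition state of channel 2, 0.71.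

Now energies, with the convention stated once: energies are given in electronic energy at B3LYP-D3/TZVP in the gas phase, unless something else is named, and a barrier is counted from the reactant as the data set optimised it on its own. The energies are the RGD1 data set's own, at B3LYP-D3/TZVP; the set assigned each saddle point to its reaction with a trained classifier and reports no path followed from any of them at a DFT level; bond orders and charges are ours, at B3LYP-D3(BJ)/def2-SVP on the data set's geometries. On the two product sides the calculation gives this much: the reaction energy in electronic energy at B3LYP-D3/TZVP in the gas phase (between the molecules of the two sides, each as the data set optimised it on its own) on channel 1, 20.5 kcal/mol, and that on channel 2, 20.6 kcal/mol, are about the same. For the barriers, the barrier in electronic energy at B3LYP-D3/TZVP in the gas phase (above the reactant as the data set optimised it on its own) of channel 2 lies 3.2 kcal/mol below that of channel 1. The calculation's verdict ranks only the structures computed and is not a choice between products: channel 2 has a lower barrier than channel 1, of the channels that the data set holds from this reactant.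

On which barrier stands where: the blind forecast that the two barriers would come out about the same does not hold: the barrier in electronic energy at B3LYP-D3/TZVP in the gas phase (above the reactant as the data set optimised it on its own) on channel 1, 78.8 kcal/mol, is higher than that on channel 2, 75.6 kcal/mol. Mirror-image transition states do have equal energies, but those computed here differ in shape and are not mirror images of each other. On the size of the gap: the blind forecast of 0.3 kcal/mol for the gap between the two barriers in electronic energy at B3LYP-D3/TZVP in the gas phase (above the reactant as the data set optimised it on its own) came out 2.9 kcal/mol too small.

Which C2-C7 distance at the transition state goes with which barrier? In this pair the lower barrier in electronic energy at B3LYP-D3/TZVP in the gas phase goes with the longer C2-C7 distance at the transition state.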